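`O=[C:5]=[CH2:8].FC(F)[C:1]#[CH:7]>>O=[C:5]1[CH2:8][C:1](C(F)F)=[CH:7]1`

`O=[C:5]=[CH2:8].COC[C:1]#[CH:7]>>COC[C:1]1=[CH:7][C:5](=O)[CH2:8]1`

Read from left to right, both reactions drawn here are of one class: each is a [2+2] cycloaddition of a ketene with an alkyne to a cyclobutenone.

The ketene is the same molecule in the difluoromethyl member and the methoxymethyl member, and the alkyne reacts through the same two atoms in each. In the ketene, C5 carries the oxygen and is double-bonded to the methylene carbon C8. In each alkyne, C1 is triple-bonded to C7, and C7 is the terminal carbon that carries a hydrogen. Two bonds form in both reactions: C8-C1 and C5-C7. No bond breaks outright. C8-C5 drops to a single bond, and C7-C1 is drawn as a double bond in the product. The one group that is changed sits directly on C1, an atom that gains a bond: a difluoromethyl group in the difluoromethyl member, a methoxymethyl group in the methoxymethyl member. Each product is a four-membered ring of C1, C7, C5 and C8, with the carbonyl oxygen on C5 and the group on C1.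

All barriers here are electronic energies from one level, B3LYP-D3(BJ)/def2-SVP; a barrier means, for both members, the height above the separated molecules; no structure is optimised anew in the solvent model: the geometries are the gas-phase ones; no lower barrier is named where the two lie within 1.0 kcal/mol.

The difluoromethyl member comes to a barrier of 25.9 kcal/mol in the gas phase, the methoxymethyl member to one of 22.1 kcal/mol; between the two lies a gap of 3.8 kcal/mol, the methoxymethyl member being the lower.

The difluoromethyl member's barrier stands at 24.5 kcal/mol and the methoxymethyl member's at 20.1 kcal/mol in a conductor-like polarizable continuum model of acetonitrile; the gap is 4.4 kcal/mol, and the lower barrier is the methoxymethyl member's.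

From the gas phase to the conductor-like model of acetonitrile the difluoromethyl member's barrier moves by -1.4 kcal/mol and the methoxymethyl member's by -2.0 kcal/mol; with its sign, as the methoxymethyl member's barrier less the difluoromethyl member's, the gap reads -3.8 kcal/mol and then -4.4 kcal/mol: a move of 0.6 kcal/mol.

With 60 pairs of 53 reactions of this class counted, barriers move by 1.7 kcal/mol in the median, gaps by 0.6 kcal/mol, each taken without its sign; in eight of ten pairs the gap moves by 1.4 kcal/mol at most; of the 50 pairs whose gap is called in the gas phase, the order in the conductor-like model of acetonitrile is the same in 45, the reverse in none and too close to call in 5; the count takes in this pair too.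

Where a further pair of the class comes in, the estimate of the gap in the conductor-like model of acetonitrile is the gap in the gas phase, to within 1.4 kcal/mol in eight cases of ten; a barrier by itself moves by 1.7 kcal/mol in the median, at least twice as far as a gap (0.6 kcal/mol); these numbers leave aside how near the continuum model comes to the truth.

Worked on this pair: a move of 0.6 kcal/mol, within the allowance of 1.4 kcal/mol; and the order stands: the lower barrier is the methoxymethyl member's in the gas phase and in the conductor-like model of acetonitrile.

How often such an estimate holds was counted on some computed cases of the class; for further cases it may hold less often.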